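`CC(C)O[C@H:3]1[CH:6]=[CH:8][S:1]1>>CC(C)O/[CH:3]=[CH:6]/[CH:8]=[S:1]`

`Brc1ccc([C@@H:3]2[CH:6]=[CH:8][S:1]2)cc1>>Brc1ccc(/[CH:3]=[CH:6]/[CH:8]=[S:1])cc1`

Read from left to right, both reactions drawn here are of one class: each is a four-electron ring opening of a 2H-thiete.

What stays the same in the isopropoxy member and the 4-bromophenyl member is the ring: four-membered, made of one sulfur atom and three carbon atoms, with one carbon-carbon double bond and one saturated carbon that carries a hydrogen and the group. In each reactant the ring runs from S1 to C3, on to C6 and C8, and back to S1; C8-C6 is the double bond and C3 is the saturated carbon. One bond breaks in each reaction, S1-C3, and no two atoms that were apart become bonded, so the ring opens to a chain. Along that chain C6-C3 rises to a double bond, S1-C8 rises to a double bond, and C8-C6 drops to a single bond. The one group that differs stands directly on C3, an atom that loses a bond: an isopropoxy group, attached through its oxygen, in the isopropoxy member, and a 4-bromophenyl ring, attached through a ring carbon, in the 4-bromophenyl member. Each product is an open-chain unsaturated thioaldehyde, with sulfur at one end of the chain and the group at the other.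

For either member a barrier is the height above the reactant at its lowest located minimum; two barriers that lie 1.0 kcal/mol or less apart count as too close to call; the kind of energy and the medium stay the same throughout: electronic energy, in the gas phase; the geometries come from B3LYP-D3(BJ)/def2-SVP for both levels.

The isopropoxy member's barrier stands at 6.0 kcal/mol and the 4-bromophenyl member's at 13.9 kcal/mol at B3LYP/def2-SVP, a gap of 7.9 kcal/mol with the isopropoxy member as the lower.

The isopropoxy member comes to a barrier of 6.6 kcal/mol at B3LYP-D3(BJ)/def2-SVP, the 4-bromophenyl member to one of 14.5 kcal/mol, a gap of 7.9 kcal/mol with the isopropoxy member as the lower.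

With the change of level the isopropoxy member's barrier moves by +0.6 kcal/mol and the 4-bromophenyl member's by +0.6 kcal/mol: taken as the 4-bromophenyl member's barrier less the isopropoxy member's, the gap is +7.9 kcal/mol before the change and after, no move to the tenth.

With 54 pairs of 45 reactions of this class counted, the same change of level moves a barrier by 0.5 kcal/mol in the median and a pair's gap by 0.2 kcal/mol, sizes without sign; eight of ten gaps move by 0.6 kcal/mol or less; the order that is called at B3LYP/def2-SVP, in 38 pairs, stands at B3LYP-D3(BJ)/def2-SVP in 37, is turned round in none and is too close to call in 1; the count holds this pair too.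

Turning to a further pair of the class, take the gap at B3LYP/def2-SVP as the estimate of the gap at B3LYP-D3(BJ)/def2-SVP, usually to within 0.6 kcal/mol; a single barrier is another matter: its median move, 0.5 kcal/mol, is at least twice the gap's, 0.2 kcal/mol; the 0.6 kcal/mol comes from the spread of the gaps' moves and holds nothing of the error of either level.

This pair's own move of the gap, 0.0 kcal/mol, lies within the 0.6 kcal/mol of eight in ten; the order of the two holds, with the isopropoxy member the lower at B3LYP/def2-SVP as at B3LYP-D3(BJ)/def2-SVP.

How often such an estimate holds was counted on some computed cases of the class; for further cases it may hold less often.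

With the geometries unchanged, a better level, ωB97M-V/def2-TZVP, gives barriers of 11.9 kcal/mol for the isopropoxy member and 22.3 kcal/mol for the 4-bromophenyl member.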